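`CCC/[C:4](C)=[S+:1]/[O-:2].C[C:6]#[CH:7]>>CCC[C@@:4]1(C)[S:1][O:2][CH:7]=[C:6]1C`

`CCC/[C:4](C)=[S+:1]/[O-:2].FC(F)(F)[C:6]#[CH:7]>>CCC[C@@:4]1(C)[S:1][O:2][CH:7]=[C:6]1C(F)(F)F`

As drawn, from left to right, either reaction is a 1,3-dipolar cycloaddition of a sulfine (a thiocarbonyl oxide) to an alkyne.

In the methyl member and the trifluoromethyl member alike, the sulfine is the same molecule. Its carbon C4 carries a propyl group and a methyl group and is doubly bonded to S1, which has a formal positive charge; S1 is singly bonded to O2, which has a formal negative charge. The partner in each member is a terminal alkyne, with a triple bond between C6 and C7 and a hydrogen on C7. In both reactions two new bonds form, C4-C6 and O2-C7. C4-S1 drops to a single bond, and C6-C7 is a double bond in the product. Neither formal charge remains in the product. The one group that is changed sits on C6: the methyl member has a methyl group there, on the alkyne propyne, and the trifluoromethyl member has a trifluoromethyl group there. C6 is an atom that gains a bond, so the changed group stands directly on a bond-forming carbon. The ring of each product holds five atoms, C4, S1, O2, C7 and C6; C4 is drawn as a stereocentre bearing the propyl and methyl groups, and the varied group stays on C6.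

Both members' barriers are counted from the separated molecules; the barriers are given in electronic energy, in the gas phase; at 1.0 kcal/mol or less a gap counts as too close to call; each structure is the one optimised at B3LYP-D3(BJ)/def2-SVP, whatever the level of its energy.

For the methyl member the barrier at B3LYP-D3(BJ)/def2-SVP is 18.0 kcal/mol, for the trifluoromethyl member it is 9.0 kcal/mol, a gap of 9.0 kcal/mol with the trifluoromethyl member as the lower.

At B3LYP-D3(BJ)/def2-TZVP the calculation gives 25.8 kcal/mol for the methyl member and 18.3 kcal/mol for the trifluoromethyl member; the trifluoromethyl member's is the lower by 7.5 kcal/mol.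

Going from B3LYP-D3(BJ)/def2-SVP to B3LYP-D3(BJ)/def2-TZVP, the barrier of the methyl member moves by +7.8 kcal/mol, that of the trifluoromethyl member by +9.3 kcal/mol; taken as the trifluoromethyl member's barrier less the methyl member's, the gap is -9.0 kcal/mol at B3LYP-D3(BJ)/def2-SVP and -7.5 kcal/mol at B3LYP-D3(BJ)/def2-TZVP, a move of 1.5 kcal/mol.

Across 562 counted pairs of 457 reactions in this class, by size, the median move is 8.1 kcal/mol for a barrier and 0.6 kcal/mol for a gap, and eight gaps of ten move by 1.0 kcal/mol or less; of the 276 pairs whose gap is called at B3LYP-D3(BJ)/def2-SVP, the order at B3LYP-D3(BJ)/def2-TZVP is the same in 217, the reverse in none and too close to call in 59; this pair is among those counted.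

Turning to a further pair of the class, the gap at B3LYP-D3(BJ)/def2-TZVP is estimated as the gap at B3LYP-D3(BJ)/def2-SVP, plus or minus 1.0 kcal/mol in eight cases of ten; a barrier by itself moves by 8.1 kcal/mol in the median, at least twice as far as a gap (0.6 kcal/mol); what is counted is what the change of level does to a pair's gap, not the error of either level.

With 1.5 kcal/mol, the move of this pair's gap lies beyond the allowance of 1.0 kcal/mol; the pair's order holds: the trifluoromethyl member has the lower barrier at B3LYP-D3(BJ)/def2-SVP and at B3LYP-D3(BJ)/def2-TZVP.

How often such an estimate holds was counted on some computed cases of the class; for further cases it may hold less often.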